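`CC(O)[NH:4][O:6][CH2:2]O`

Two bonds carry this step: C2-N4 forms and C2-O6 breaks. The starting material is `CC(O)[NH:4][O:6][CH2:2]O`. In it, nitrogen N4 bears one hydrogen, the hydroxyethyl carbon and oxygen O6, and O6 in turn holds the hydroxymethyl carbon C2. The product is `C[C@H](O)[N@@H+:4]([O-:6])[CH2:2]O`. There C2 is attached to N4, the nitrogen is drawn with a positive formal charge, and O6 is drawn with a negative one, bonded to nitrogen alone. The link between N4 and O6 is a single bond in both drawings. So the hydroxymethyl group moves from the oxygen to the neighbouring nitrogen, a shift over one position, and nothing else in the skeleton is redrawn.

A chemist planning around such a compound wants a few plain things answered. How high is the climb? Where along the way does the top lie? How do the two bonds at C2 stand when the top is reached? Does the journey have one stage or several?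

Two conventions come in now, since every point along the way carries an energy and bond orders. On energies, what follows is electronic energy at B3LYP-D3(BJ)/def2-SVP in the gas phase wherever nothing else is named, with each barrier counted from the minimum at the reactant end of the path. On bonding, bond orders are Wiberg bond orders in the IAO basis.

Start at the reactant end and look at C2, with its old partner O6 on one side and its new partner N4 on the other. The calculation finds that at 3% of the stretch of the path in which the bonds change the electronic energy at B3LYP-D3(BJ)/def2-SVP in the gas phase is 17.8 kcal/mol above the minimum at the reactant end of the path, with C2-N4 at 2.21 Å (bond order 0.02), C2-O6 at 1.58 Å (0.84).

The next place to look is the top of the profile. The thing to read there is again the pair of distances from C2, one to oxygen and one to nitrogen, and the bond order that goes with each. Where does that top lie? In the computed path, the transition state comes at 64% of the stretch of the path in which the bonds change. Looking at the molecule there, at 64% of the stretch of the path in which the bonds change the electronic energy at B3LYP-D3(BJ)/def2-SVP in the gas phase is 69.9 kcal/mol above the minimum at the reactant end of the path, with C2-N4 at 1.91 Å (bond order 0.40), C2-O6 at 1.96 Å (0.32).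

Which of the two changes has come further at that point? According to the bond orders, at the transition state, C2-O6 is further along than C2-N4. As for the character of the saddle point, judged by how far the bond changes have come, the transition state is central.

Each bond also has its own midpoint on the way, which places the two changes on a common scale. For the bond to oxygen, C2-O6 reaches half of its change at 53% of the stretch of the path in which the bonds change. For the bond to nitrogen, C2-N4 reaches half of its change at 67% of that stretch.

Is there a resting place anywhere between the two ends? On the shape of the profile, the path has a single stage.

That leaves the height of the climb, the number that matters for anyone who has this compound in hand. The path's own level gives a barrier in electronic energy above the minimum at the reactant end of the path at B3LYP-D3(BJ)/def2-SVP in the gas phase that comes to 69.9 kcal/mol. A single-point energy on the same geometries yields a barrier in electronic energy above the minimum at the reactant end of the path at ωB97M-V/def2-TZVP//B3LYP-D3(BJ)/def2-SVP in the gas phase that comes to 70.7 kcal/mol.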